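`[CH:4]#[N+:5][NH-:1].CC(C)O[C:9]1=[CH:8]CCC1`

Look with me at the ring of five reacting atoms at the saddle point, C4, N5, N1, C8 and C9, in this reaction: `[CH:4]#[N+:5][NH-:1].CC(C)O[C:9]1=[CH:8]CCC1>>CC(C)O[C@:9]12CCC[C@H:8]1[NH:1][N:5]=[CH:4]2`. What can you read off the left side? C4 carries one hydrogen and is triple-bonded to N5, which bears the positive charge. N1 carries one hydrogen and the negative charge. On the other partner, C9 and C8 are the two alkene carbons of a carbon ring, and C9 carries the isopropoxy group.

The step drawn here, read from left to right, is a 1,3-dipolar cycloaddition of a nitrile imine to an alkene.

Which bonds must change? C4-C9 and N1-C8 are the two new bonds. C9-C8 drops to a single bond. C4-N5 is drawn triple on the left and double on the right.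

The saddle point and the minima on both sides were optimised at B3LYP-D3(BJ)/def2-SVP, and every other level here is a single point on those geometries. So you have two questions. How high is this saddle point? And how far does its number depend on the level?

Here the level is B3LYP-D3(BJ)/def2-SVP in the gas phase, energies are told in electronic energy and a barrier is measured from the separated molecules, save where something else is named. In the calculation the saddle point carries an 8.0 kcal/mol barrier at B3LYP-D3(BJ)/def2-SVP in the gas phase, in electronic energy, above the separated molecules. Now remove the dispersion term. A single point there yields a 16.6 kcal/mol barrier at B3LYP/def2-SVP//B3LYP-D3(BJ)/def2-SVP in the gas phase, in electronic energy, above the separated molecules. Next, put the term back and change the basis set. This single point yields an 11.2 kcal/mol barrier at B3LYP-D3(BJ)/def2-TZVP//B3LYP-D3(BJ)/def2-SVP in the gas phase, in electronic energy, above the separated molecules.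

What about the step as a whole? Take the levels in the same order. The optimised structures give a -59.4 kcal/mol reaction energy at B3LYP-D3(BJ)/def2-SVP in the gas phase, in electronic energy, between the separate, relaxed molecules of the two sides. With the dispersion term removed, you find a -51.3 kcal/mol reaction energy at B3LYP/def2-SVP//B3LYP-D3(BJ)/def2-SVP in the gas phase, in electronic energy, between the separate, relaxed molecules of the two sides. The other basis set yields a -53.2 kcal/mol reaction energy at B3LYP-D3(BJ)/def2-TZVP//B3LYP-D3(BJ)/def2-SVP in the gas phase, in electronic energy, between the separate, relaxed molecules of the two sides.

Now back to the saddle point: what are the shifts against the level of the geometries? At B3LYP-D3(BJ)/def2-SVP, in electronic energy, the D3(BJ) dispersion term lowers the barrier, counted from the separated molecules, by 8.6 kcal/mol. As for the basis set, from B3LYP-D3(BJ)/def2-SVP to B3LYP-D3(BJ)/def2-TZVP//B3LYP-D3(BJ)/def2-SVP the barrier, counted from the separated molecules, rises by 3.2 kcal/mol; both barriers are in electronic energy in the gas phase. Outside that comparison, ωB97M-V/def2-TZVP, which benchmarks usually find more accurate, gives this step a reaction energy of -64.8 kcal/mol on the same geometries. ωB97M-V/def2-TZVP also gives this step a barrier of 12.3 kcal/mol, though there it is not clearly the better level.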